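The bonds to be made and broken are read from the labelled structures: `O=[c:1]1[o:3][n:2][c:7](-[c:5]2ccc(Oc3ccccc3)cc2)[o:6]1>>O=[C:1]=[O:3].c1ccc(Oc2cc[c:5]([N:2]=[C:7]=[O:6])cc2)cc1`. The step drawn here, read from left to right, is a loss of carbon dioxide from a dioxazolone to an isocyanate (the Lossen type). The reactant is built on a five-membered ring of C1, O3, N2, C7 and O6, which holds two carbons, two oxygens and one nitrogen. C1 is the carbonyl carbon of this ring: it bears an exocyclic oxygen and is bonded to both ring oxygens, O3 and O6. O3 links C1 to N2, O6 links C1 to C7, and N2 and C7 are joined to each other by the double bond of the ring. N2 carries no substituent. C7 carries the one substituent of the ring, a para-phenoxyphenyl group attached through its carbon C5. The ether oxygen of that group stands para to C5 on the benzene ring and carries a second, unsubstituted phenyl ring. No formal charge is drawn on any atom. The two benzene rings and the ether oxygen between them hold no bond that changes. One bond forms: C5-N2. Three bonds break: C5-C7, N2-O3 and C1-O6. The loss of N2-O3 and C1-O6 opens the ring at two places and parts C1, O3 and the exocyclic oxygen from N2, C7 and O6. O3-C1 rises to a double bond, and C7-O6 rises to a double bond. In the carbon dioxide, C1 bears two double-bonded oxygens; in the aryl isocyanate, N2 bears the aryl carbon C5, and C7 bears O6 as a terminal oxygen. B3LYP-D3(BJ)/def2-SVP, gas phase, for energies, geometries and harmonic frequencies alike; in this class one molecule passes through the saddle point, and both barriers count from the reactant at its lowest located minimum. Vibrations keep half a quantum each even at absolute zero: the zero-point energy; its change on the way to the saddle point goes into the barrier. A correction of -3.2 kcal/mol leads from 41.5 kcal/mol in electronic energy to 38.3 kcal/mol with zero-point energy. Over 233 counted reactions of the class: a median of -3.2 kcal/mol, -3.3 kcal/mol to -3.0 kcal/mol for four in five. Among these reactions a correction of -3.2 kcal/mol brought the electronic barrier to the one with zero-point energy, within a margin of 0.2 kcal/mol, in at least four cases in five. For this reaction the median correction gives 38.3 kcal/mol, the computed barrier 38.3 kcal/mol: a gap of 0.0 kcal/mol, inside the margin.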